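A: On seeing the structures, the forecaster thought of a shift of a carbon substituent along a double bond. Here is the reaction: `C[C:7](C)=[C:1]([OH:5])/[C:3](O)=C\N>>[H]/[O+:5]=[C-:1]\[C:7](C)(C)/[C:3](O)=C\N`.

B: Read it out for me as drawn.

A: In `C[C:7](C)=[C:1]([OH:5])/[C:3](O)=C\N` the atom C1 carries the hydroxyl oxygen O5 and the vinyl carbon C3, and C7 carries two methyl groups. In `[H]/[O+:5]=[C-:1]\[C:7](C)(C)/[C:3](O)=C\N` the atom C7 holds both methyl groups, C1 and C3. The C3-C7 bond forms and the C1-C3 bond breaks. C1 is left joined to O5 and C7 alone, drawn with a negative formal charge beside a positive one on O5.

B: What did the forecaster make of the energetics?

A: The forecaster reasoned that turning an ordinary alkene into a carbene by such a shift should cost a great deal of energy. It reasoned that the hydroxyl group on C1 would ease that cost by lending a lone pair to the carbene centre. The forecaster thought the migrating carbon would travel readily, since the amino-substituted vinyl group would make it rich in electrons. The barrier was still expected to lie above the reaction energy.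

B: And the geometry of the saddle point?

A: The forecaster pictured C3 bridging C1 and C7. Because the step was thought to be so costly, the forecaster argued that the transition state should look like the carbene. The new bond was expected to be fairly short already, and the old one was expected to be much stretched. The forecaster concluded that the transition state would be late.

B: Then start with the geometry. How long is the new bond at the saddle point?

A: The optimised saddle point has C3-C7 measuring 1.79 Å at the transition state, on the way to C3-C7 measuring 1.53 Å at the product end of the path. The blind forecast of 1.75 Å for C3-C7 at the transition state was 0.04 Å too short, which counts as a hit.

B: What about the bond that C3 leaves?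

A: It starts with C1-C3 measuring 1.47 Å at the reactant end of the path, and the saddle point shows C1-C3 measuring 1.56 Å at the transition state. On this distance, the forecast of 1.95 Å for C1-C3 was 0.39 Å too long.

B: How far have the two bonds come in bond order?

A: A word on definitions: the charges are IAO charges and the bond orders are of Wiberg's kind, in the IAO basis, at B3LYP-D3(BJ)/def2-SVP. By that count C3-C7 stands at 57% of its change in bond order at the transition state, while C1-C3 stands at 24% of its change in bond order. Over the pair, the two forming and breaking bonds have made 41% of their change in bond order on average. As to where the saddle point lies on the path, the blind forecast that the transition state would be late does not hold: the transition state is central.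

B: How high is it?

A: The convention comes with it: barriers are counted from the minimum at the reactant end of the path; unless something else is named they are given in electronic energy, in the gas phase, at ωB97M-V/def2-TZVP//B3LYP-D3(BJ)/def2-SVP. The other two functionals put down a barrier of 62.4 kcal/mol in electronic energy above the minimum at the reactant end of the path at B3LYP-D3(BJ)/def2-SVP in the gas phase and a barrier of 63.9 kcal/mol in electronic energy above the minimum at the reactant end of the path at M06-2X/def2-TZVP//B3LYP-D3(BJ)/def2-SVP in the gas phase. The reference calculation finds a barrier of 63.3 kcal/mol in electronic energy above the minimum at the reactant end of the path at ωB97M-V/def2-TZVP//B3LYP-D3(BJ)/def2-SVP in the gas phase. The blind forecast of 52.0 kcal/mol for the barrier in electronic energy above the minimum at the reactant end of the path at ωB97M-V/def2-TZVP//B3LYP-D3(BJ)/def2-SVP in the gas phase was 11.3 kcal/mol too low.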